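The first partner, `[CH2:8]=[C:1]([NH2:2])OC`, is a small alkene. Its inner carbon C1 carries a methoxy group and an amino group, and its outer carbon C8 is a bare methylene end. N2 of the amino group bears H2. The second partner is carbon dioxide, `O=[C:4]=[O:7]`, with C4 between two oxygens, one of them O7.

Which bonds must change to reach `[H]/[N:2]=[C:1](/[CH2:8][C:4](=O)[OH:7])OC`? C8-C4 forms and joins the two molecules. H2 moves across: N2-H2 breaks and O7-H2 forms. In the drawn structures C8-C1 drops to a single bond, C1-N2 rises to a double bond, and C4-O7 drops to a single bond. The reacting atoms C8, C1, N2, H2, O7 and C4 form a ring of six atoms at the transition state.

What would one expect from the structures alone? The forecaster reasoned that the attack of C8 on C4 drives the step. It argued that carbon dioxide should be a reluctant partner, and that its weakly basic oxygens would not pull the proton across readily. Against this, the forecaster thought that the amino and methoxy groups should make C8 a strong nucleophile. On the proton, the forecaster reasoned that N2-H2 should loosen as nitrogen takes on imine character, while O7-H2 would close only once O7 had gathered negative charge. It expected a saddle point midway, with the proton still closer to nitrogen. The forecaster concluded that the path would run as two stages through one transition state.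

Two conventions come before the numbers: bond orders are Wiberg bond orders in the IAO basis, and what follows is electronic energy at B3LYP-D3(BJ)/def2-SVP in the gas phase wherever nothing else is named, with each barrier counted from the complex of the two partners.

Where do the atoms stand near the start of the stretch? The things to look at are the gap between the two carbons and the place of H2 between N2 and O7: at 25% of the stretch of the path in which the bonds change the electronic energy at B3LYP-D3(BJ)/def2-SVP in the gas phase is 9.2 kcal/mol above the complex of the two partners, with C8-C4 at 2.17 Å (bond order 0.25), O7-H2 at 1.99 Å (0.04), N2-H2 at 1.02 Å (0.86).

How high is the top? The calculation finds a barrier of 12.3 kcal/mol in electronic energy above the complex of the two partners at B3LYP-D3(BJ)/def2-SVP in the gas phase. A single-point energy on the same geometry yields a barrier of 16.3 kcal/mol in electronic energy above the complex of the two partners at ωB97M-V/def2-TZVP//B3LYP-D3(BJ)/def2-SVP in the gas phase. On the height: the blind forecast of 29.0 kcal/mol for the barrier in electronic energy above the complex of the two partners at B3LYP-D3(BJ)/def2-SVP in the gas phase was 16.7 kcal/mol too high.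

Where on the path does the top lie? The transition state comes at 54% of the stretch of the path in which the bonds change. As to its character, the blind forecast that the transition state would be central does not hold: judged by how far the bond changes have come, the transition state is early.

Do the bonds change one after the other? For the carbon-carbon bond and the proton's departure, along the path C8-C4 changes before N2-H2. Along the path O7-H2 lags behind C8-C4. For the two bonds to H2, the blind forecast that N2-H2 would change before O7-H2 along the path stays open: the calculation does not settle it.

Is there a break in the path between the joining of the carbons and the transfer of the proton? The forecast that the path would run in two stages does not hold: the path has a single stage.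

What remains to be done near the product end? The place of H2 is again the thing to watch: at 98% of the stretch of the path in which the bonds change the electronic energy at B3LYP-D3(BJ)/def2-SVP in the gas phase is 3.6 kcal/mol above the complex of the two partners, with C8-C4 at 1.56 Å (bond order 0.91), O7-H2 at 1.04 Å (0.62), N2-H2 at 1.48 Å (0.25).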